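`N#[C:7][CH2:1][NH:2][N:3]=O`

The ring of atoms in which the bonds change has four members at the saddle point: C1, N2, N3 and C7. The step as drawn is `N#[C:7][CH2:1][NH:2][N:3]=O>>[NH:2]=[CH2:1].N#[C:7][N:3]=O`. What changes in this step is this: a carbon-nitrogen bond forms, a carbon-carbon bond breaks, a nitrogen-nitrogen bond breaks and a carbon-nitrogen single bond becomes a double bond; the class of this step holds steps that start from one molecule, taken from a public data set and computed anew, that share one pattern of such changes with it. Membership goes by the changing bonds and by which of them share an atom, not by what else the molecule bears; the largest member has 9 non-hydrogen atoms.

What is the starting molecule? It is one open chain that bears a cyano group at one end and a nitroso group at the other. The cyano group, with C7 as its carbon, is attached to the methylene carbon C1, which bears two hydrogens. C1 is bonded to N2, a nitrogen with one hydrogen. N2 is bonded to N3, the nitrogen of the nitroso group, and N3 carries a double bond to oxygen.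

Which bonds change? Two of the drawn bonds break: C1-C7 and N2-N3. One bond forms, N3-C7, between two atoms that have no bond in the reactant. C1-N2 rises to a double bond.

What comes out? Two molecules stand where one stood. The new N3-C7 bond gives nitrosyl cyanide, in which the cyano carbon C7 bears the nitroso nitrogen N3. The new double bond gives methanimine, with two hydrogens on C1 and one on N2.

The two barriers are taken from the minimum at the reactant end of the path; one level serves throughout, B3LYP-D3(BJ)/def2-SVP in the gas phase, for geometries and harmonic frequencies too; in this class one molecule passes through the saddle point. No vibration is ever at rest; what all of them keep at absolute zero is the zero-point energy, and its change enters the barrier. The electronic barrier of this step, 67.7 kcal/mol, becomes 64.9 kcal/mol with zero-point energy: the correction amounts to -2.8 kcal/mol. In the 55 steps counted for this class the median correction is -3.0 kcal/mol, four in five from -3.9 kcal/mol to -1.9 kcal/mol; this step's correction lies inside that range. A margin of 1.1 kcal/mol around the electronic barrier less 3.0 kcal/mol took in at least four in five of these steps: keep it for a further step. 67.7 kcal/mol less 3.0 kcal/mol leaves 64.7 kcal/mol; computed: 64.9 kcal/mol; the gap, 0.2 kcal/mol, lies inside the margin.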